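Study notes on one step, forecast against calculation. Start with what the forecaster could see: the two structures, the list of bonds that change, the level and the medium. It saw no number of the calculation. The reaction as drawn is `O[NH:4][CH:6]1C[CH:8]1O.[CH2:2]=[CH2:5]>>O/[N:4]=[CH:6]\C[CH:8](O)[CH2:5][CH3:2]`. Here partner A is `O[NH:4][CH:6]1C[CH:8]1O`, which bears H4, N4, C6 and C8, and partner B is `[CH2:2]=[CH2:5]`, which bears C2 and C5.

Reading the drawing: partner A has a three-membered ring. C6 carries the nitrogen, C8 carries a hydroxyl group, and the third ring atom is a plain methylene. N4 carries its own hydroxyl group and also H4. Partner B has no substituent at all. The ring bond C8-C6 breaks and C8-C5 forms. The N4-H4 bond breaks and C2-H4 forms. C6-N4 rises to a double bond, and C5-C2 drops to a single bond. The reacting atoms H4, N4, C6, C8, C5 and C2 form a ring of six atoms at the transition state.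

The forecaster expected the step to release energy through the ring opening and the new carbon-nitrogen double bond. It reasoned that the cost would lie in the unactivated ethylene and in a sigma bond breaking alongside a hydrogen transfer. The hydroxyl on N4 should help by pushing electron density into the breaking ring bond, and the hydroxyl on C8 should give some further help. The ring bond was thought to stretch easily, and the forecaster pictured it clearly elongated at the saddle point. The forming bond to ethylene was expected to remain long at that point. The forecaster concluded that the energy released and the sigma bond to be broken would balance, placing the transition state neither early nor late.

Now the calculation. The path runs in one stage, with a single imaginary frequency of 1149i cm-1. What moves in that mode? Of the stretching of the four forming and breaking bonds in the imaginary mode, C2-H4 makes up 53%, and of the stretching of the four forming and breaking bonds in the imaginary mode, N4-H4 makes up 45%. The two heavy-atom bonds have their own entries: of the stretching of the four forming and breaking bonds in the imaginary mode, C8-C5 makes up 1%, and of the stretching of the four forming and breaking bonds in the imaginary mode, C8-C6 makes up 1%.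

Next, the geometry, ring bond to begin with. The path opens with C8-C6 measuring 1.51 Å at the reactant end of the path, and the saddle point has C8-C6 measuring 2.04 Å at the transition state. The forecast of 1.98 Å for C8-C6 was 0.06 Å too short, which counts as a hit.

The new carbon-carbon bond comes next. Its end point is C8-C5 measuring 1.53 Å at the product end of the path, and the optimised structure has C8-C5 measuring 2.36 Å at the transition state. As for this forming bond, the forecast of 2.25 Å for C8-C5 was 0.11 Å too short, which counts as a hit. The moving hydrogen sits between N4-H4 measuring 1.23 Å and C2-H4 measuring 1.45 Å.

How far has each bond come? Bond orders are Wiberg bond orders in the IAO basis and charges are IAO charges, at B3LYP-D3(BJ)/def2-SVP. C8-C6 has made 59% of its change in bond order at the transition state, and N4-H4 has made 42% of its change in bond order. On the forming side, C2-H4 has made 38% of its change in bond order, and C8-C5 has made 37% of its change in bond order. The two bonds that change order show C6-N4 with a bond order of 1.39 and C5-C2 with a bond order of 1.46. On average the four forming and breaking bonds stand at 44% of their change in bond order, with a synchronicity of 0.88 at the transition state. The blind forecast that the transition state would be central holds: this is a central transition state.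

Then the flow of charge between the partners. The gap from the HOMO of partner A to the LUMO of partner B at B3LYP-D3(BJ)/def2-SVP, 6.0 eV, is smaller than the gap from the HOMO of partner B to the LUMO of partner A at B3LYP-D3(BJ)/def2-SVP, 8.9 eV. Partner A has given up 0.18 e of charge at the transition state, and partner B has taken up 0.18 e of charge at the transition state.

Energies close these notes. Unless something else is named, an energy here is an electronic energy at ωB97M-V/def2-TZVP on geometries from B3LYP-D3(BJ)/def2-SVP in the gas phase, and a barrier is counted from the complex of the two partners. Across the whole step the calculation gives a reaction energy of -46.5 kcal/mol in electronic energy between the minima at the two ends of the path at ωB97M-V/def2-TZVP//B3LYP-D3(BJ)/def2-SVP in the gas phase. The climb splits into what each partner pays and what they get back. The electronic distortion energy of partner B at B3LYP-D3(BJ)/def2-SVP in the gas phase, 11.2 kcal/mol, is smaller than that of partner A, 52.5 kcal/mol. The 52.5 kcal/mol of electronic energy to distort partner A, the 11.2 kcal/mol of electronic energy to distort partner B and the electronic interaction energy of -24.9 kcal/mol between them add up to the barrier of 38.8 kcal/mol in electronic energy above the separated molecules at B3LYP-D3(BJ)/def2-SVP in the gas phase. For the step itself, the climb comes out as a 52.8 kcal/mol barrier in electronic energy above the complex of the two partners at ωB97M-V/def2-TZVP//B3LYP-D3(BJ)/def2-SVP in the gas phase. The blind forecast of 38.0 kcal/mol for the barrier in electronic energy above the complex of the two partners at ωB97M-V/def2-TZVP//B3LYP-D3(BJ)/def2-SVP in the gas phase was 14.8 kcal/mol too low.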